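Student: How close can one come to this ring closure by looking at the drawn molecules alone, and where does such an estimate land once the calculation is in?

Let us start with what the forecaster could see and what it could not. It had the two drawn molecules, the product, the bonds that change, and the method to be used; it had no energy, no length and no bond order. The whole reaction reads `Br[C:3]([CH:9]=[CH2:5])=[CH2:6].CC[CH:1]=[O:4]>>CC[C@@H:1]1[CH2:5][CH:9]=[C:3](Br)[CH2:6][O:4]1`. To fix the names, partner A is `[CH2:5]=[CH:9][C:3](=[CH2:6])Br`, which bears C3, C5, C6 and C9, and partner B is `CC[CH:1]=[O:4]`, which bears C1 and O4. From the drawings anyone can read the bookkeeping. C5-C1 forms and C6-O4 forms, and the product is a ring of six atoms that holds one oxygen. C9-C3 rises to a double bond. C5-C9 drops to a single bond, C3-C6 drops to a single bond, and C1-O4 drops to a single bond as well. The bromine stands on C3 and the ethyl group on C1.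

Now the reasoning. The forecaster thought of C1 as an electrophilic carbon and of C5 as a nucleophilic end of the four-carbon chain. It reasoned that the carbon-carbon bond would therefore be the more developed of the two at the saddle point. The carbon-oxygen bond was thought to be weaker and more polar, so the forecaster expected O4 to stand at a greater distance from C6 than C1 from C5. On the barrier, the forecaster argued that an aldehyde without acid activation should be a poor partner for this kind of addition. It reasoned that a bromine off the bond-forming atoms would do little to help. The forecaster judged that the ethyl group should deactivate the carbonyl group slightly. For the look of the saddle point, the forecaster pictured both forming bonds as still distant from their final lengths, and it concluded that the transition state would be central.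

Turn to the optimised saddle point, where the reacting atoms make a ring of six in the endo arrangement and the vibrational analysis has a single imaginary frequency of 558i cm-1. On the carbon-carbon side the structure shows C5-C1 measuring 2.05 Å at the transition state, against C5-C1 measuring 1.53 Å at the product end of the path. The blind forecast of 2.05 Å for C5-C1 at the transition state was exactly right, which counts as a hit. On the other side of the ring the same structure has C6-O4 measuring 2.00 Å, and the finished ring has C6-O4 measuring 1.41 Å at the product end of the path. For this contact, the blind forecast of 2.30 Å for C6-O4 at the transition state was 0.30 Å too long.

Lengths are one way to ask how far the bonds have come; bond orders are another. A word on terms: by bond order is meant the Wiberg bond order in the IAO basis, by charge the IAO charge, at B3LYP-D3(BJ)/def2-SVP. By that count C5-C1 has covered 46% of the way to its product bond order at the transition state, and C6-O4 has covered 39% of the way to its product bond order. Over the pair, on average the two forming bonds stand at 43% of their change in bond order. As to where the saddle point lies along the path, the blind forecast that the transition state would be central holds: this is a central transition state.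

What remains is the height of the climb, and it needs a convention: unless something else is named, an energy here is an enthalpy at ωB97M-V/def2-TZVP on geometries from B3LYP-D3(BJ)/def2-SVP in the gas phase, and a barrier is counted from the separated molecules. The geometry method itself yields a barrier in electronic energy above the separated molecules at B3LYP-D3(BJ)/def2-SVP in the gas phase that comes to 22.8 kcal/mol. It can be taken apart, and the 26.3 kcal/mol of electronic energy to distort partner A, the 15.4 kcal/mol of electronic energy to distort partner B and the electronic interaction energy of -18.9 kcal/mol between them add up to the barrier of 22.8 kcal/mol in electronic energy above the separated molecules at B3LYP-D3(BJ)/def2-SVP in the gas phase. Across the whole reaction the calculation finds a -23.7 kcal/mol reaction energy in enthalpy between the separate, relaxed molecules of the two sides at ωB97M-V/def2-TZVP//B3LYP-D3(BJ)/def2-SVP in the gas phase. The climb at the saddle point comes out as a barrier in enthalpy above the separated molecules at ωB97M-V/def2-TZVP//B3LYP-D3(BJ)/def2-SVP in the gas phase that comes to 29.2 kcal/mol. Set against that value, the blind forecast of 26.0 kcal/mol for the barrier in enthalpy above the separated molecules at ωB97M-V/def2-TZVP//B3LYP-D3(BJ)/def2-SVP in the gas phase was 3.2 kcal/mol too low.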